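Notes to self, one step, forecast first. What the forecaster could see: the structures, the bonds that change, the level and the medium. What it could not see: any number of the calculation.

The step as drawn: `Cl[C:5]([CH:1]=[C:4]=[O:2])=[O:10].C1C[C:3](=[O:9])C1>>Cl[C:5]1=[CH:1][C:4](=[O:2])[O:9][C:3]2(CCC2)[O:10]1`.

As drawn, from left to right, this step is a [4+2] cycloaddition of an alpha-oxoketene with a carbonyl compound to a 1,3-dioxin-4-one.

Partner A is `[O:2]=[C:4]=[CH:1][C:5](=[O:10])Cl`, which bears C1, O2, C4, C5 and O10, and partner B is `[O:9]=[C:3]1CCC1`, which bears C3 and O9.

Reading the drawing of partner A: C5 carries the chlorine and is doubly bonded to O10, and C1 links C5 to C4, which is doubly bonded to O2. In partner B, C3 is the carbonyl carbon of the four-membered ring and is doubly bonded to O9. Two bonds form, O10-C3 and C4-O9. The product has a six-membered ring with two ring oxygens, spiro-joined to the four-membered ring. Along the way C5-C1 rises to a double bond, O10-C5 drops to a single bond, C1-C4 drops to a single bond and C3-O9 drops to a single bond.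

Now the forecast. The forecaster reasoned that C4 would be strongly electrophilic, with the acid chloride group on C5 pulling density along the chain. It expected O9 to be a good in-plane nucleophile. The forecaster concluded that C4-O9 would be the short bond at the saddle point. It reasoned that O10-C3 would form later, because C3 would have to turn tetrahedral. The forecaster thought the chlorine would delay that second bond slightly, by lowering the donor ability of O10. It pictured a saddle point with both bonds partly made and the ketene only partly bent, and it concluded that the transition state would be central. For the barrier, the forecaster expected help from the electrophilic ketene and from in-plane orbitals on both partners. It made its estimate from those structural arguments alone.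

Now the optimised structure. It has C4-O9 at 1.70 Å at the transition state. The forecast of 1.95 Å for C4-O9 is 0.25 Å longer than the calculated value. On the ketone carbon, the same structure has O10-C3 at 2.18 Å. The forecast of 2.25 Å for O10-C3 is 0.07 Å longer than the calculated value and counts as a hit. For scale, compare C4-O9 at 1.39 Å at the product end of the path and O10-C3 at 1.44 Å.

Next, the electronic side of the same geometry. Charges are IAO charges and bond orders are Wiberg bond orders in the IAO basis, at B3LYP-D3(BJ)/def2-SVP. The two new contacts carry C4-O9 with a bond order of 0.50 at the transition state and O10-C3 with a bond order of 0.17. The chain of partner A shows C5-C1 with a bond order of 1.30, C1-C4 with a bond order of 1.33 and O10-C5 with a bond order of 1.61. The two remaining carbonyl units stand at C3-O9 with a bond order of 1.55 and O2-C4 with a bond order of 1.93. How far have the two new contacts come? C4-O9 has covered 51% of the way to its product bond order, and O10-C3 has covered 19% of the way to its product bond order. The two forming bonds have made 35% of their change in bond order on average. The blind forecast that the transition state would be central does not hold: this is an early transition state.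

On to the orbitals of the separate partners. The calculation places the HOMO of partner B at -6.8 eV at B3LYP-D3(BJ)/def2-SVP and the LUMO of partner A at -2.4 eV at B3LYP-D3(BJ)/def2-SVP. The gap from the HOMO of partner A to the LUMO of partner B at B3LYP-D3(BJ)/def2-SVP, 7.2 eV, is larger than the gap from the HOMO of partner B to the LUMO of partner A at B3LYP-D3(BJ)/def2-SVP, 4.4 eV.

Energies now. Energies are given in electronic energy at ωB97X-D/def2-TZVP//B3LYP-D3(BJ)/def2-SVP in the gas phase, unless something else is named, and a barrier is counted from the complex of the two partners. Getting the partners into shape has its price: the electronic distortion energy of partner A at B3LYP-D3(BJ)/def2-SVP in the gas phase, 23.9 kcal/mol, is larger than that of partner B, 4.8 kcal/mol. Against that price stands an electronic interaction energy of -29.4 kcal/mol between the two distorted partners at the transition state at B3LYP-D3(BJ)/def2-SVP in the gas phase. The step as a whole comes out with a -11.2 kcal/mol reaction energy in electronic energy between the minima at the two ends of the path at ωB97X-D/def2-TZVP//B3LYP-D3(BJ)/def2-SVP in the gas phase. The final number for this step is a barrier in electronic energy above the complex of the two partners at ωB97X-D/def2-TZVP//B3LYP-D3(BJ)/def2-SVP in the gas phase that comes to 10.7 kcal/mol. The blind forecast of 14.0 kcal/mol for the barrier in electronic energy above the complex of the two partners at ωB97X-D/def2-TZVP//B3LYP-D3(BJ)/def2-SVP in the gas phase lies 3.3 kcal/mol over the calculated value.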